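Five atoms make up the ring in which the bonds change, and the drawing names them: `C=C[C:8]#[N+:3][O-:9].C/[N:5]=[CH:6]/CCC#N>>C=C[C:8]1=[N:3][O:9][C@H:6](CCC#N)[N:5]1C`.

The step drawn here, read from left to right, is a 1,3-dipolar cycloaddition of a nitrile oxide to an imine.

On the left, C8 is triple-bonded to N3, with a formal positive charge on N3 and a formal negative charge on O9. N5 and C6 share a double bond; N5 carries a methyl group, and C6 carries a chain that ends in a cyano group. On the right, C8-N5 and O9-C6 are new bonds, N5-C6 drops to a single bond, and C8-N3 is drawn as a double bond. The vinyl group on C8 is drawn alike on both sides.

How high is the barrier at this saddle point? From which starting point is it counted? How far does it move with the level of theory, and with the medium?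

Unless something else is named, barriers are counted from the separated molecules and given in electronic energy, in the gas phase, at ωB97M-V/def2-TZVP//B3LYP-D3(BJ)/def2-SVP. The calculation arrives at a barrier of 8.4 kcal/mol at ωB97M-V/def2-TZVP//B3LYP-D3(BJ)/def2-SVP in the gas phase, in electronic energy, above the separated molecules.

What happens to that number when the zero moves? The two partners can also meet in a complex, a minimum at the reactant end of the path. From this minimum the saddle point stands at a barrier of 14.9 kcal/mol at ωB97M-V/def2-TZVP//B3LYP-D3(BJ)/def2-SVP in the gas phase, in electronic energy, above the complex of the two partners. Counted from the complex of the two partners the barrier in electronic energy at B3LYP-D3(BJ)/def2-SVP in the gas phase is 8.7 kcal/mol higher than counted from the separated molecules. One caution: in a basis of this size each partner borrows the other's basis functions once the two are close, which lowers the complex and the transition state by a few kcal/mol against the separated molecules (basis-set superposition).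

What does the level of theory do? Here the geometries stay as they are, and the energies are evaluated anew. One set of structures, the saddle point and the minima on both sides as optimised at B3LYP-D3(BJ)/def2-SVP, gives a barrier in electronic energy above the separated molecules in the gas phase of 4.3 kcal/mol at B3LYP-D3(BJ)/def2-SVP, 8.3 kcal/mol at M06-2X/6-311+G(d,p), 5.0 kcal/mol at PBE0-D3(BJ)/def2-SVP, 10.7 kcal/mol at ωB97X-D/def2-TZVP and 8.4 kcal/mol at ωB97M-V/def2-TZVP.

Each of these values can be read against the level on which the geometries were optimised. In the first comparison, set against B3LYP-D3(BJ)/def2-SVP, M06-2X/6-311+G(d,p)//B3LYP-D3(BJ)/def2-SVP raises the barrier, counted from the separated molecules, by 4.0 kcal/mol; both barriers are in electronic energy in the gas phase. In the second, set against B3LYP-D3(BJ)/def2-SVP, PBE0-D3(BJ)/def2-SVP//B3LYP-D3(BJ)/def2-SVP moves the barrier, counted from the separated molecules, by 0.7 kcal/mol: the two values count as about the same; both barriers are in electronic energy in the gas phase. In the third, set against B3LYP-D3(BJ)/def2-SVP, ωB97X-D/def2-TZVP//B3LYP-D3(BJ)/def2-SVP raises the barrier, counted from the separated molecules, by 6.4 kcal/mol; both barriers are in electronic energy in the gas phase.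

What does a surrounding medium do? The calculation treats each of two solvents with two continuum models. For the first model of acetonitrile, the barrier, counted from the separated molecules, rises by 2.9 kcal/mol on the way from the gas phase into a conductor-like polarizable continuum model of acetonitrile, at B3LYP-D3(BJ)/def2-SVP, in electronic energy. For the second, the barrier, counted from the separated molecules, rises by 2.8 kcal/mol on the way from the gas phase into the SMD (solvation model based on density) continuum model of acetonitrile, at B3LYP-D3(BJ)/def2-SVP, in electronic energy. Toluene comes next, and with its first model, the barrier, counted from the separated molecules, rises by 1.5 kcal/mol on the way from the gas phase into a conductor-like polarizable continuum model of toluene, at B3LYP-D3(BJ)/def2-SVP, in electronic energy. With its second model, the barrier, counted from the separated molecules, rises by 2.0 kcal/mol on the way from the gas phase into the SMD (solvation model based on density) continuum model of toluene, at B3LYP-D3(BJ)/def2-SVP, in electronic energy.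

Where does the step lead once the five-membered ring of the product stands?

The path ends with a -38.9 kcal/mol reaction energy at ωB97M-V/def2-TZVP//B3LYP-D3(BJ)/def2-SVP in the gas phase, in electronic energy, between the minima at the two ends of the path.

The same path shows a -30.3 kcal/mol reaction energy at B3LYP-D3(BJ)/def2-SVP in the gas phase, in electronic energy, between the minima at the two ends of the path.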